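`O=C1C[C@@H:6]1[N:1]1[CH2:2][C@:5]([c:7]2ccccc2)([CH:8]2CCN(Cc3ccc(Br)cc3)CC2)[CH2:3][CH2:4][CH2:9]1`

I start with the rings. A piperidine sits at the centre, and N1 is its nitrogen. N1 also holds C6, a member of a cyclopropanone ring, which hangs from the piperidine by that single bond. C5 lies next to C2 and carries a pair of rings: a phenyl through C7 and a second piperidine through C8. That second piperidine has a benzyl group on its nitrogen, and a bromine sits at the far end of the benzyl ring. Here it is: `O=C1C[C@@H:6]1[N:1]1[CH2:2][C@:5]([c:7]2ccccc2)([CH:8]2CCN(Cc3ccc(Br)cc3)CC2)[CH2:3][CH2:4][CH2:9]1`.

The energies and structures were obtained with a neural network potential, OrbMol v2.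

Now I look for what moves. The marked path is C9-C4-C3-C5-C2-N1, and it runs around the entire central ring. The motion is a piperidine ring moving out of its chair.

I take stock of the corners. C5 is the loaded corner, with a ring on each of its outward bonds. N1 carries the cyclopropanone. C3, C4 and C9 hold hydrogens alone, and C2 does too. The drawing leaves me with questions. Which group on C5 stands axial, and which equatorial? Where does C6 stand on N1? What shape does the ring reach? Does N1 flatten on the way? Does the pucker grow?

In the chair, C7 on C5 is axial, C8 on C5 is equatorial and C6 on N1 is equatorial. A chair with an axial group need not be the lower of the ring's two chairs. The two minima are a chair and a twist-boat. The sum of the three bond angles at N1 is about 335° in the chair, 351° at the saddle and about 340° in the twist-boat. The total pucker of the ring is 0.58 Å in the chair, 0.60 Å in the transition structure and 0.77 Å in the twist-boat.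

I turn to the energies now. The potential approximates ωB97M-V with def2-TZVPD. I read the numbers at the chair, the saddle point and the twist-boat. Gas-phase electronic energy is meant, measured from the starting form. Going up from the chair, I find a barrier of 11.5 kcal/mol. The barrier belongs to one initial conformer. From the twist-boat, the saddle point stands at a barrier of 3.7 kcal/mol for the way back. Counted from the start, the final form is 7.8 kcal/mol higher. The step ends short of the other chair, which was not computed.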